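At the reactant end of the path stand two molecules, and no new bond joins them yet. One is nitrous oxide, `[N-:1]=[N+:6]=[O:7]`, a chain of three atoms in which N6 stands in the middle, between N1 and O7. The other is the terminal alkyne `CCCC[C:2]#[CH:8]`: C2 bears the butyl chain, C8 bears a hydrogen, and a triple bond joins the two carbons.

Drawn as one step, the reaction is `[N-:1]=[N+:6]=[O:7].CCCC[C:2]#[CH:8]>>CCCC[c:2]1[n:1][n:6][o:7][cH:8]1`. The step drawn here, read from left to right, is a 1,3-dipolar cycloaddition of nitrous oxide to an alkyne.

Two bonds form, O7-C8 and N1-C2. Each joins an end of the three-atom chain to one carbon of the alkyne: O7 goes to the carbon that bears the hydrogen, N1 to the carbon that bears the butyl chain. So a five-membered ring closes, and it runs C2, N1, N6, O7, C8. The butyl chain stays on C2 as a substituent, and C8 keeps its hydrogen. C8-C2 is a triple bond on the left of the arrow and a ring bond on the right.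

The path now has to be followed from these structures. In what comes, by bond order is meant the Wiberg bond order in the IAO basis, by charge the IAO charge. Throughout, unless the sentence names something else, read every energy as electronic energy at B3LYP-D3(BJ)/def2-SVP in the gas phase and every barrier as measured from the complex of the two partners. The atom pairs to watch are O7 with C8 and N1 with C2. How far apart do they stand near the opening of the stretch in which the bonds change, and how high is the energy there? 5% into the stretch of the path in which the bonds change, the electronic energy at B3LYP-D3(BJ)/def2-SVP in the gas phase stands at 18.4 kcal/mol above the complex of the two partners; O7-C8 is 2.38 Å long (bond order 0.08), N1-C2 is 2.36 Å long (0.09).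

The next landmark is the transition state, where the reacting atoms N1, N6, O7, C8 and C2 form a ring of five. Where does the transition state lie? The transition state lies at 34% of the stretch of the path in which the bonds change.

Is that early or late? Early or late is judged here by the bond orders: on average the two forming bonds have come 27% of their way at the transition state (early under 40%, late over 60%), which makes it early; the place on the way, in per cent of the stretch, is a second measure. Along the path the bonds change in one stage.

How high does the transition state stand? The calculation gives a 27.1 kcal/mol barrier in electronic energy above the complex of the two partners at B3LYP-D3(BJ)/def2-SVP in the gas phase. Next to it stands a 31.3 kcal/mol barrier in electronic energy above the complex of the two partners at ωB97M-V/def2-TZVP//B3LYP-D3(BJ)/def2-SVP in the gas phase.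

What do O7-C8 and N1-C2 look like on the product side of the transition state? 77% into the stretch of the path in which the bonds change, the electronic energy at B3LYP-D3(BJ)/def2-SVP in the gas phase stands at 6.5 kcal/mol below the complex of the two partners; O7-C8 is 1.67 Å long (bond order 0.85), N1-C2 is 1.58 Å long (0.97). At 77% of that stretch the path is not yet at its end: the energy there lies 33.5 kcal/mol above the minimum at the product end of the path. The step has a reaction energy that comes to -40.0 kcal/mol in electronic energy between the minima at the two ends of the path at B3LYP-D3(BJ)/def2-SVP in the gas phase.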